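Which barrier does the step `FC[C:9]#[CH:7].Cl[B:4](Cl)[Cl:8]>>FC/[C:9](=[CH:7]/[B:4](Cl)Cl)[Cl:8]` have in two kinds of calculation, and what is to be allowed for on a next step of its class? C7-B4 and C9-Cl8 have to form, and B4-Cl8 has to break. As drawn, from left to right, this step is a haloboration of an alkyne, boron and the halogen adding to one side over four centres. The alkyne `[CH:7]#[C:9]CF` is terminal: C7 bears one hydrogen, and C9 bears a fluoromethyl group. The other reactant, `Cl[B:4](Cl)[Cl:8]`, is boron trichloride, with three chlorine atoms on B4, one of them Cl8. The product `FC/[C:9]([Cl:8])=[CH:7]/[B:4](Cl)Cl` has C7 bearing its hydrogen and a dichloroboryl group, C9 bearing Cl8 and the fluoromethyl group, and a double bond between C7 and C9 in place of the triple bond of the alkyne. As drawn, Cl8 and B4 stand cis across that double bond. Electronic energies in the gas phase, barriers from the separated molecules; both levels on geometries from B3LYP-D3(BJ)/def2-SVP. This step's barrier reads 13.9 kcal/mol at B3LYP-D3(BJ)/def2-SVP and 18.0 kcal/mol at ωB97M-V/def2-TZVP, a move by +4.1 kcal/mol. In its class, 87 steps computed alike, the same change comes to +4.5 kcal/mol in the median and to between +3.1 kcal/mol and +5.2 kcal/mol in eight of ten: this step lies inside that span. Take what B3LYP-D3(BJ)/def2-SVP gives for the barrier of a next step computed alike, add the class's median, and the result estimates the ωB97M-V/def2-TZVP barrier within an allowance of 1.4 kcal/mol: the sum lay that near in eight of ten or more of the steps counted. This step itself: 13.9 kcal/mol at B3LYP-D3(BJ)/def2-SVP against 18.0 kcal/mol at ωB97M-V/def2-TZVP, 4.1 kcal/mol apart; with the median added 18.4 kcal/mol, 0.4 kcal/mol apart: within the allowance. This step belongs to the 87 steps counted.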